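For `FC(C1C[C@@](C(N(C[CH:3]=[CH2:9])c2c(c(c(C#N)c[c:8]2)C(F)(F)F)CC)=O)(NN=1)C)(F)F>>[CH2:9]1[CH:3]CN(c2c(c(c(C#N)c[c:8]12)C(F)(F)F)CC)C([C@@]1(C)NN=C(C(F)(F)F)C1)=O`, how high is the barrier to the new bond at C8, and where does the step end?

The step is an attack of an aryl radical on an allyl group that closes a six-membered ring.

In the reactant, C8 is the carbon of the benzene ring that carries the unpaired electron. Its two ring neighbours are a carbon bearing hydrogen and the carbon bearing nitrogen. That nitrogen holds the allyl group, whose methylene carbon is joined to C3, and C3 is doubly bonded to the terminal carbon C9. The same nitrogen also holds a carbonyl group, which links it to a five-membered ring with two nitrogens, a methyl group and a trifluoromethyl group. Around the benzene ring from the nitrogen-bearing carbon stand an ethyl group, a trifluoromethyl group and a cyano group.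

Between the drawn structures, one bond forms: C9-C8 closes. C9-C3 falls to a single bond, and in the product the unpaired electron sits on C3. No drawn bond breaks.

How far apart are C9 and C8 at the saddle, and how long is C9-C3 there? The optimised structures show C9-C8 of length 2.33 Å in the transition state, against C9-C8 measuring 1.51 Å at the path's product end. For the other bond, the computation returns C9-C3 measuring 1.32 Å at the reactant end, C9-C3 measuring 1.35 Å at the saddle and C9-C3 measuring 1.49 Å at the path's end.

What does the step cost? For the energies, the scale is gas-phase electronic energy, from the minimum on the reactant side. The origin of the structures and energies is OrbMol v2 (a neural network potential). Closing the ring costs a barrier of 4.1 kcal/mol. The step as a whole has a reaction energy that comes to -39.0 kcal/mol between the two end minima. The path was traced from one starting conformer. The potential was built to copy ωB97M-V/def2-TZVPD.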